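As drawn in `c1ccc(C[N:3]=[N+:4]=[N-:7])cc1.FC(F)(F)[C:9]#[CH:8]>>FC(F)(F)[c:9]1[n:7][n:4][n:3](Cc2ccccc2)[cH:8]1`, a benzyl group sits on N3 of the azide and a trifluoromethyl group sits on C9 of the alkyne, while C8, the other alkyne carbon, carries one hydrogen. The step drawn here, read from left to right, is a 1,3-dipolar cycloaddition of an azide to an alkyne. On the left stand two molecules. The azide `[N-:7]=[N+:4]=[N:3]Cc1ccccc1` is benzyl azide: a phenyl ring is joined through a methylene carbon to the chain of three nitrogens N3, N4 and N7, in which N4 carries a formal positive charge and N7, at the end of the chain, a formal negative charge. The alkyne `[CH:8]#[C:9]C(F)(F)F` is terminal, with three fluorines on the carbon attached to C9 and a triple bond between C9 and C8. On the right stands one molecule, the triazole `FC(F)(F)[c:9]1[cH:8][n:3](Cc2ccccc2)[n:4][n:7]1`, whose five-membered ring holds three nitrogens and two carbons. Two bonds are new on the product side. N3-C8 forms between the nitrogen that bears the benzyl group and the carbon that bears the hydrogen. N7-C9 forms between the terminal nitrogen of the azide and the carbon that bears the trifluoromethyl group. The triple bond of the alkyne is gone, and C8-C9 stands in the product as a bond of the ring. The formal charges of the azide are gone as well: the product as drawn carries none. In the ring, C8, with its hydrogen, lies between the benzyl-bearing N3 and the trifluoromethyl-bearing C9. Electronic energies in the gas phase are used throughout; reaction energies are differences between the separate, relaxed molecules of the two sides; one set of geometries, optimised at B3LYP-D3(BJ)/def2-SVP, serves both levels. At M06-2X/def2-TZVP this step's reaction energy is -78.2 kcal/mol; at ωB97M-V/def2-TZVP it is -81.2 kcal/mol; the shift is -3.0 kcal/mol. In this class, with 427 steps counted, the median shift is -3.5 kcal/mol and eight of ten fall between -4.5 kcal/mol and -3.1 kcal/mol; among those counted, this step lies over that span. For a further step in this class, the reaction energy at ωB97M-V/def2-TZVP is estimated as the one at M06-2X/def2-TZVP less 3.5 kcal/mol; 1.0 kcal/mol is the margin, that span's farthest reach from its median; the margin tells how well the one level can stand in for the other in this class, not how accurate either is. This step by the rule: -78.2 kcal/mol less 3.5 kcal/mol comes to -81.7 kcal/mol; at ωB97M-V/def2-TZVP the calculation gives -81.2 kcal/mol, a gap of 0.5 kcal/mol, inside the margin; since the margin is the span's longer side, a step beyond the end nearer the median can still lie inside it.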